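`C[S:3]C.C1CC[CH:1]([Cl:5])CC1`

Two methyl groups sit on S3, and C1 carries Cl5 and one hydrogen between two ring methylene groups: `C[S:3]C.C1CC[CH:1]([Cl:5])CC1>>C[S+:3](C)[CH:1]1CCCCC1.[Cl-:5]`. The ring holds six carbon atoms. I read the right-hand side next. Sulfur now bears a positive formal charge and has three carbons on it, and chlorine stands alone as an anion. S3-C1 forms. C1-Cl5 breaks. As drawn, from left to right, this step is a bimolecular alkylation of a sulfide by an alkyl halide to a sulfonium salt.

Now I ask what is open. How high is the saddle point above the two separated molecules? How far does that number move when I change the kind of energy? How far does it move when I change the level, and then the medium? I need a reference before I write down any energy. What follows is electronic energy at ωB97M-V/def2-TZVP on geometries from B3LYP-D3(BJ)/ma-def2-SVP (with p functions on hydrogen) in a conductor-like polarizable continuum model of acetonitrile wherever nothing else is named, with each barrier counted from the separated molecules; the geometries were optimised in that medium too.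

I start with the bare electronic number. The calculation gives a barrier in electronic energy above the separated molecules at ωB97M-V/def2-TZVP//B3LYP-D3(BJ)/ma-def2-SVP (with p functions on hydrogen) in a conductor-like polarizable continuum model of acetonitrile that comes to 25.3 kcal/mol. Next I add the zero-point term, and I write down a barrier in electronic energy with zero-point energy above the separated molecules at ωB97M-V/def2-TZVP//B3LYP-D3(BJ)/ma-def2-SVP (with p functions on hydrogen) in a conductor-like polarizable continuum model of acetonitrile that comes to 24.8 kcal/mol. Thermal terms come in now, and I note a barrier in enthalpy above the separated molecules at ωB97M-V/def2-TZVP//B3LYP-D3(BJ)/ma-def2-SVP (with p functions on hydrogen) in a conductor-like polarizable continuum model of acetonitrile that comes to 25.4 kcal/mol. I move on to free energy and record a barrier in free energy (harmonic, 1 atm) above the separated molecules at ωB97M-V/def2-TZVP//B3LYP-D3(BJ)/ma-def2-SVP (with p functions on hydrogen) in a conductor-like polarizable continuum model of acetonitrile that comes to 34.2 kcal/mol. I swap the treatment of the low modes and get a barrier in free energy (low modes after Grimme, 1 atm) above the separated molecules at ωB97M-V/def2-TZVP//B3LYP-D3(BJ)/ma-def2-SVP (with p functions on hydrogen) in a conductor-like polarizable continuum model of acetonitrile that comes to 35.8 kcal/mol.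

One choice remains. The standard state of a dissolved species is the reference concentration or pressure at which its free energy is counted. I switch that reference from pressure to concentration. With harmonic modes I record a barrier in free energy (harmonic, 1 M) above the separated molecules at ωB97M-V/def2-TZVP//B3LYP-D3(BJ)/ma-def2-SVP (with p functions on hydrogen) in a conductor-like polarizable continuum model of acetonitrile that comes to 32.3 kcal/mol. With the low modes treated as before, I settle on a barrier in free energy (low modes after Grimme, 1 M) above the separated molecules at ωB97M-V/def2-TZVP//B3LYP-D3(BJ)/ma-def2-SVP (with p functions on hydrogen) in a conductor-like polarizable continuum model of acetonitrile that comes to 33.9 kcal/mol.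

Now I change the level. On the geometries optimised at B3LYP-D3(BJ)/ma-def2-SVP (with p functions on hydrogen), the saddle point's and those of the minima on both sides, the barrier in electronic energy above the separated molecules in a conductor-like polarizable continuum model of acetonitrile comes to 15.6 kcal/mol at B3LYP-D3(BJ)/ma-def2-SVP (with p functions on hydrogen), 18.5 kcal/mol at B3LYP-D3(BJ)/def2-TZVP, 25.3 kcal/mol at ωB97X-D/def2-TZVP and 25.3 kcal/mol at ωB97M-V/def2-TZVP.

The medium comes last, and I take the three continua one at a time. Going from the gas phase to a conductor-like polarizable continuum model of dichloromethane at B3LYP-D3(BJ)/ma-def2-SVP (with p functions on hydrogen), both on the geometries optimised in a conductor-like polarizable continuum model of acetonitrile, in electronic energy, lowers the barrier, counted from the separated molecules, by 10.3 kcal/mol. Then, for the next medium, going from the gas phase to a conductor-like polarizable continuum model of acetonitrile at B3LYP-D3(BJ)/ma-def2-SVP (with p functions on hydrogen), both on the geometries optimised in a conductor-like polarizable continuum model of acetonitrile, in electronic energy, lowers the barrier, counted from the separated molecules, by 11.7 kcal/mol. Then, for the last one, going from the gas phase to a conductor-like polarizable continuum model of water at B3LYP-D3(BJ)/ma-def2-SVP (with p functions on hydrogen), both on the geometries optimised in a conductor-like polarizable continuum model of acetonitrile, in electronic energy, lowers the barrier, counted from the separated molecules, by 12.0 kcal/mol.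

Where does the step lead? The path has a -9.2 kcal/mol reaction energy in electronic energy between the minima at the two ends of the path at B3LYP-D3(BJ)/ma-def2-SVP (with p functions on hydrogen) in a conductor-like polarizable continuum model of acetonitrile. It also has a -5.6 kcal/mol reaction energy in electronic energy between the minima at the two ends of the path at ωB97M-V/def2-TZVP//B3LYP-D3(BJ)/ma-def2-SVP (with p functions on hydrogen) in a conductor-like polarizable continuum model of acetonitrile.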